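How high is the barrier when the two ring systems of this molecule swing past each other? That is the question for today, and the drawing comes first.

`c1[c:5]([C:10](F)([F:1])F)[c:3]([cH:7]cc1Cl)-[c:8]1[c:6]2[n:9]c(CC)n(c2cc[n:2]1)[C@H](CC)C1CC1`

One half is an imidazole ring fused to a pyridine ring. The imidazole carbon between the nitrogens carries an ethyl group. The other imidazole nitrogen, the one that is not N9, carries a branched carbon, and that carbon holds an ethyl group and a cyclopropyl ring. This branched carbon is a stereocentre, and it stays as drawn for the whole walk. The second half is a benzene ring with a chlorine on the carbon opposite C3. The bond C8-C3 links the pyridine ring to the benzene ring, and the motion runs around it. No bond is made or broken, and both ends share one drawing.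

The step is a biaryl-type turn through the plane. All the shapes and energies in these notes have one origin. A neural network potential named OrbMol v2 produced both geometries and energies. Around C8-C3, N2 is bare, C6 belongs to a fused ring, C7 bears a hydrogen and C5 bears a trifluoromethyl group.

The drawing leaves several things open. Which edge of the benzene ring passes which edge of the fused system? How far do the ring planes swing? Where does the tightest contact sit? Does the linking bond stretch on the way? Does the trifluoromethyl group stay still? How much does the climb cost, and where does the end lie against the start?

I take the walk in three stops, shape first. At the saddle point the angle between the two ring planes comes to 0°; it is about 50° before the turn and about 50° after the turn. At the transition state C6 faces C7 and N2 faces C5. At the saddle point the dihedral angle C6-C8-C3-C5 comes to 180°. On the edge where C6 faces C7, the closest contact at the saddle point is N9···H7 at 2.07 Å. At the transition state, where N2 meets C5, N2···F1 is down to 2.68 Å. The group joined through C5-C10 turns as well. C8-C3 goes from 1.49 Å through 1.50 Å at the saddle to 1.49 Å, and the angle C8-C3-C7 keeps the value 118° from start to end.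

Now the energies. Counting starts at the starting form, with gas-phase electronic energy. The path takes a climb of 4.6 kcal/mol to the saddle point. The path was traced from a single initial conformer. On to the last stop of the walk. The end lies at 0.0 kcal/mol against the start, which counts as level.

One margin note covers the scope of this walk. A second flat form, C6 beside C5, was left out. A last margin note covers the origin of the energies. The potential approximates ωB97M-V in def2-TZVPD.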